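`CC(C)(C)[N+:8]([B-:9](Cl)(Cl)[CH2:6][CH:2]=[CH2:3])=[CH2:4]>>CC(C)(C)[N:8]([B:9](Cl)Cl)[CH2:4][CH2:3][CH:2]=[CH2:6]`

`COC[N+:8]([B-:9](Cl)(Cl)[CH2:6][CH:2]=[CH2:3])=[CH2:4]>>COC[N:8]([B:9](Cl)Cl)[CH2:4][CH2:3][CH:2]=[CH2:6]`

Each of the two reactions drawn here, read from left to right, is a transfer of the allyl group from boron to the imine carbon within the adduct of an allylborane with an imine, over a ring of six, giving an aminoborane.

The tert-butyl member and the methoxymethyl member share one framework. In each reactant, N8 is joined to B9 and, by a double bond, to the methylene carbon C4, and it carries a formal positive charge. B9 carries a formal negative charge, two chlorine atoms and the allyl group, which is bound through its methylene carbon C6; C6 is joined to C2, and C2 by a double bond to the terminal carbon C3. In both reactions C3-C4 forms and C6-B9 breaks. C3-C2 drops to a single bond, C2-C6 rises to a double bond, and N8-C4 drops to a single bond. The one group that differs stands on N8: a tert-butyl group, attached through a carbon bearing three methyl groups, in the tert-butyl member, and a methoxymethyl group, attached through a methylene carbon bearing the methoxy oxygen, in the methoxymethyl member. N8 keeps its three neighbours and is bonded directly to C4, the atom at which the new bond forms, and to B9, the atom whose bond to C6 breaks. Each product is a neutral molecule in which N8 carries the varied group, a dichloroboryl group centred on B9, and a four-carbon chain running through C4, C3, C2 and C6 that ends in the C2-C6 double bond.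

The two barriers have the same kind of zero: the reactant at its lowest located minimum; the kind of energy and the medium stay the same throughout: electronic energy, in the gas phase; two barriers that lie 1.0 kcal/mol or less apart count as too close to call; the geometries come from B3LYP-D3(BJ)/def2-SVP for both levels. The members are compared by their boat transition states, and the chair ones are left out.

The barriers at B3LYP-D3(BJ)/def2-SVP are 16.1 kcal/mol for the tert-butyl member and 13.1 kcal/mol for the methoxymethyl member; the methoxymethyl member's is the lower by 3.0 kcal/mol.

For the tert-butyl member the barrier at B3LYP-D3(BJ)/def2-TZVP is 18.0 kcal/mol, for the methoxymethyl member it is 14.4 kcal/mol: the two lie 3.6 kcal/mol apart, and the methoxymethyl member has the lower barrier.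

The change from B3LYP-D3(BJ)/def2-SVP to B3LYP-D3(BJ)/def2-TZVP moves the tert-butyl member's barrier by +1.9 kcal/mol and the methoxymethyl member's by +1.3 kcal/mol; taken as the methoxymethyl member's barrier less the tert-butyl member's, the gap is -3.0 kcal/mol at B3LYP-D3(BJ)/def2-SVP and -3.6 kcal/mol at B3LYP-D3(BJ)/def2-TZVP, a move of 0.6 kcal/mol.

Over 101 counted pairs, made of 97 reactions of this class, 1.5 kcal/mol is the median size of a barrier's move and 0.3 kcal/mol that of a gap's; eight of ten gaps move by 0.5 kcal/mol or less; of the 71 pairs whose gap is called at B3LYP-D3(BJ)/def2-SVP, the order at B3LYP-D3(BJ)/def2-TZVP is the same in 66, the reverse in none and too close to call in 5; the count takes in this pair too.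

When a further pair of the class is taken up, the gap at B3LYP-D3(BJ)/def2-TZVP is estimated as the gap at B3LYP-D3(BJ)/def2-SVP, plus or minus 0.5 kcal/mol in eight cases of ten; the barriers themselves move at least twice as far: 1.5 kcal/mol in the median against 0.3 kcal/mol; these numbers are on the change of level alone, not on how true either level is.

With 0.6 kcal/mol, the move of this pair's gap lies beyond the allowance of 0.5 kcal/mol; and the order stands: the lower barrier is the methoxymethyl member's at B3LYP-D3(BJ)/def2-SVP and at B3LYP-D3(BJ)/def2-TZVP.

How often such an estimate holds was counted on some computed cases of the class; for further cases it may hold less often.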